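As drawn in `C[C:2]#[CH:5].COc1ccc([S:4][OH:1])cc1>>COc1ccc([S@@:4]([C:2](C)=[CH2:5])=[O:1])cc1`, C2 of the triple bond carries a methyl group and C5 carries a hydrogen, and S4 carries an aryl ring with a methoxy group para to the sulfur. The first molecule is propyne, a terminal alkyne, with C2 as its internal carbon and C5 as its end carbon. The second is a sulfenic acid: its sulfur S4 is singly bonded to O1, and O1 bears H1, so the reacting atoms S4, O1 and H1 form one chain. In the one step drawn, O1-H1 breaks and H1 goes to C5, where C5-H1 forms, and C2-S4 forms at the other end of the triple bond. C5-C2 drops from a triple to a double bond in the same step. In the product, a sulfoxide, S4 bears C2 and an oxygen O1 drawn with a double bond, and C5 is a methylene end that holds the former H1.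

The numbers of 37 reactions of our own computing, each, as drawn, a syn addition of a sulfenic acid to an alkyne over five centres, giving the vinyl sulfoxide, stand together on a card (a summary in numbers, counted over reactions of one class) of this reaction's class; these reactions all pair ethyne with a sulfenic acid, or a terminal alkyne with methanesulfenic acid or another sulfenic acid; their size: 10 to 16 non-hydrogen atoms in all. From member to member of the card the group on the triple bond and the group on the sulfur of a sulfenic acid change. Energies are electronic energies at ωB97M-V/def2-TZVP//B3LYP-D3(BJ)/def2-SVP in the gas phase; a barrier counts from the separated molecules. The card's median barrier is 13.1 kcal/mol, and eight of ten of its barriers lie between 11.6 kcal/mol and 16.1 kcal/mol. The card's test on itself: each member is left out in turn and given the median of the others; the mean absolute error is 1.6 kcal/mol, and 73% of the estimates lie within two kcal/mol. For this reaction the estimate, the median of the other members, is 13.1 kcal/mol. The barrier that the calculation finds for this reaction is 12.7 kcal/mol. This reaction's barrier falls inside the span of eight of ten of the card's barriers. Estimate and calculation lie 0.4 kcal/mol apart, the estimate too high; on the mean the card errs by 1.6 kcal/mol, so this miss is the smaller. At the saddle point, in eight of ten of the card's reactions C5-H1 measures between 1.38 Å and 1.49 Å; the card's estimate is 1.44 Å, the calculated length 1.41 Å; in eight of ten of the card's reactions C2-S4 measures between 2.36 Å and 2.46 Å; the card's estimate is 2.39 Å, the calculated length 2.43 Å; in eight of ten of the card's reactions O1-H1 measures between 1.13 Å and 1.21 Å; the card's estimate is 1.17 Å, the calculated length 1.19 Å.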